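Note to self: read the groups off the drawing, `C[C:8]([OH:7])([C:2](=O)O)[C:5](CO)=[O:1]>>C[C:8](=[O:7])[C:5](CO)([OH:1])[C:2](=O)O`. C8 carries a methyl group, the hydroxyl group O7-H7, the carboxylic acid carbon C2 and the ketone carbon C5, and C5 next door is double-bonded to O1 and carries a hydroxymethyl group. The bonds that change in this step: a carbon-carbon bond forms, a hydrogen-oxygen bond forms, a carbon-carbon bond breaks, a hydrogen-oxygen bond breaks, a carbon-oxygen single bond becomes a double bond and a carbon-oxygen double bond becomes a single bond; the members of its class, steps that start from one molecule, drawn from two public data sets and recomputed here, share this pattern. Membership goes by the changing bonds and by which of them share an atom, not by what else the molecule bears; the largest member has 10 non-hydrogen atoms. The reactant is a neutral open-chain molecule of five carbons and five oxygens: a hydroxy acid and a ketone in one, with C8 and C5 directly bonded. O7 and O1 sit on adjacent carbons. One molecule goes in and one isomer comes out, with no formal charge on either side and no ring in either drawn molecule. Two bonds break and two form. C8-C2 breaks and C2-C5 forms: the carboxylic acid group passes from C8 to its neighbour C5. H7 passes between the oxygens: O7-H7 breaks and O1-H7 forms. Besides H7, C2 is the one atom that changes partner. C8-O7 rises to a double bond, and C5-O1 drops to a single bond. At the saddle point the reacting atoms form a ring of six atoms. What is new in the product `C[C:8](=[O:7])[C:5]([OH:1])(CO)[C:2](=O)O` is a ketone at C8, which now bears O7 as its carbonyl oxygen beside the methyl group, and a tertiary alcohol at C5, which now bears the hydroxyl group O1-H7, the carboxylic acid carbon C2 and the hydroxymethyl group. Counted from the minimum at the reactant end of the path: electronic energies, gas phase, geometries from B3LYP-D3(BJ)/def2-SVP throughout. At M06-2X/def2-TZVP this step's barrier is 44.5 kcal/mol, at ωB97M-V/def2-TZVP 44.1 kcal/mol: a move by -0.4 kcal/mol. Over 178 steps of the class, computed alike, that change has a median of +0.4 kcal/mol; its middle eight tenths run from -0.5 kcal/mol to +2.2 kcal/mol: this step lies inside that span. The class's median move is small, +0.4 kcal/mol, so it is the allowance that counts; what carries over to a next step computed alike is the barrier at M06-2X/def2-TZVP plus the class's median, with an allowance of 1.8 kcal/mol, as an estimate of the barrier at ωB97M-V/def2-TZVP: eight of ten or more of the counted steps lay inside. On this step itself the barrier at M06-2X/def2-TZVP lies 0.4 kcal/mol from the one at ωB97M-V/def2-TZVP; the median added brings it to 44.9 kcal/mol, 0.8 kcal/mol away: within the allowance; on this step the median added makes the miss larger, not smaller. This step belongs to the 178 steps counted.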